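Two bonds have to be made in `C/[CH:5]=[S+:1]/[O-:3].c1coc([C:4]2=[CH:2]CCCC2)n1>>C[C@@H:5]1[S:1][O:3][C@H:2]2CCCC[C@@:4]12c1ncco1`: C5-C4 and O3-C2. C5-S1 drops to a single bond. C4-C2 drops to a single bond. S1 stays bound to C5 and to O3, the methyl group stays on C5, and the oxazole ring stays on C4. The product holds a new ring of five atoms, fused to the six-membered carbon ring of the alkene.

The step drawn here, read from left to right, is a 1,3-dipolar cycloaddition of a sulfine (a thiocarbonyl oxide) to an alkene.

How high is the barrier of this step, and does one number describe it? Which kind of energy is meant, and from which zero is it counted? These questions are open, and they can be taken in turn.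

What does the plainest count give? Unless something else is named, an energy here is an electronic energy at ωB97M-V/def2-TZVP on geometries from B3LYP-D3(BJ)/def2-SVP in the gas phase, and a barrier is counted from the separated molecules. On that footing the calculation finds a barrier of 18.5 kcal/mol in electronic energy above the separated molecules at ωB97M-V/def2-TZVP//B3LYP-D3(BJ)/def2-SVP in the gas phase.

What happens once the vibrations of the nuclei enter? Zero-point energy is the vibrational energy that a molecule retains even at absolute zero. Taking it in, the saddle point comes out with a barrier of 20.0 kcal/mol in electronic energy with zero-point energy above the separated molecules at ωB97M-V/def2-TZVP//B3LYP-D3(BJ)/def2-SVP in the gas phase. Enthalpy is the next kind of energy on the way, and for it the calculation has a barrier of 19.3 kcal/mol in enthalpy above the separated molecules at ωB97M-V/def2-TZVP//B3LYP-D3(BJ)/def2-SVP in the gas phase.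

And the free energy, which comes with choices of its own? The first free-energy figure is a barrier of 33.8 kcal/mol in free energy (harmonic, 1 atm) above the separated molecules at ωB97M-V/def2-TZVP//B3LYP-D3(BJ)/def2-SVP in the gas phase. The treatment of the low modes is the next choice, and with it the saddle point stands at a barrier of 34.1 kcal/mol in free energy (low modes after Grimme, 1 atm) above the separated molecules at ωB97M-V/def2-TZVP//B3LYP-D3(BJ)/def2-SVP in the gas phase. The standard state is the final choice on this road, and changing it brings a barrier of 31.9 kcal/mol in free energy (harmonic, 1 M) above the separated molecules at ωB97M-V/def2-TZVP//B3LYP-D3(BJ)/def2-SVP in the gas phase for the first treatment and a barrier of 32.2 kcal/mol in free energy (low modes after Grimme, 1 M) above the separated molecules at ωB97M-V/def2-TZVP//B3LYP-D3(BJ)/def2-SVP in the gas phase for the second.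

From where is all this counted? Up to now the zero was the pair of separated molecules. A second count starts elsewhere, and there the calculation has a barrier of 25.8 kcal/mol in electronic energy above the complex of the two partners at ωB97M-V/def2-TZVP//B3LYP-D3(BJ)/def2-SVP in the gas phase. For free energy this zero carries a barrier of 29.3 kcal/mol in free energy (harmonic, 1 atm) above the complex of the two partners at ωB97M-V/def2-TZVP//B3LYP-D3(BJ)/def2-SVP in the gas phase and a barrier of 28.1 kcal/mol in free energy (low modes after Grimme, 1 atm) above the complex of the two partners at ωB97M-V/def2-TZVP//B3LYP-D3(BJ)/def2-SVP in the gas phase.

How far apart do the two zeros lie? Counted from the complex of the two partners the barrier in electronic energy at B3LYP-D3(BJ)/def2-SVP in the gas phase is 10.9 kcal/mol higher than counted from the separated molecules. Keep basis-set superposition in mind: with a double-zeta basis, partners that sit close use each other's basis functions, so the complex and the saddle point both come out a few kcal/mol too low relative to the separated molecules.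

Where does the step lead?

The step has a -23.1 kcal/mol reaction energy in electronic energy between the minima at the two ends of the path at ωB97M-V/def2-TZVP//B3LYP-D3(BJ)/def2-SVP in the gas phase.

The path shows a -26.3 kcal/mol reaction energy in electronic energy between the minima at the two ends of the path at B3LYP-D3(BJ)/def2-SVP in the gas phase.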